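`BrC=[C:4]=[O:6].CC(C)[C:5](C)=[C:3]=O`

What becomes of the bonds C5-C4, C3-O6, C5-C3 and C4-O6 in `BrC=[C:4]=[O:6].CC(C)[C:5](C)=[C:3]=O>>CC(C)[C@@:5]1(C)/[C:4](=C/Br)[O:6][C:3]1=O`? The step drawn here, read from left to right, is a [2+2] cycloaddition of two ketenes to a 4-alkylidene beta-lactone (the diketene type).

What are the two molecules? `BrC=[C:4]=[O:6]` is bromoketene: O6 is double-bonded to C4, and C4 is double-bonded to an unlabelled carbon that carries one bromine and one hydrogen. `CC(C)[C:5](C)=[C:3]=O` is a ketene with two carbon groups at one end: C3 holds an unlabelled oxygen by a double bond and is double-bonded to C5, and C5 bears a methyl group and an isopropyl group.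

Which atoms of the two molecules join? C5 of the disubstituted ketene meets C4 of bromoketene, and C5-C4 forms. C3 of the disubstituted ketene meets O6 of bromoketene, and C3-O6 forms. Two bonds form and none breaks.

What happens to the double bonds of the two ketenes? In each molecule, one of them gives way. C5-C3 drops to a single bond, and C4-O6 drops to a single bond. The double bond from C4 to the bromine-bearing carbon stays as drawn, and so does the double bond from C3 to its unlabelled oxygen.

What is new in the product? It holds a four-membered ring of C5, C4, O6 and C3, with O6 as the ring oxygen. C5 now bears four carbon neighbours and is drawn as a stereocentre, C4 carries the bromine-bearing carbon outside the ring, and C3 is a carbonyl carbon bonded to O6.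

Electronic energies in the gas phase, barriers from the separated molecules; both levels on geometries from B3LYP-D3(BJ)/def2-SVP.

From B3LYP-D3(BJ)/def2-SVP to B3LYP-D3(BJ)/def2-TZVP this step's barrier goes from 10.5 kcal/mol to 12.7 kcal/mol: by +2.2 kcal/mol. That move has a median of +2.5 kcal/mol in its class (266 steps computed alike) and runs from +1.2 kcal/mol to +3.4 kcal/mol in eight of ten: this step lies inside that span. A next step of this class computed alike: its barrier at B3LYP-D3(BJ)/def2-SVP plus the class's median, give or take 1.3 kcal/mol, is what to expect at B3LYP-D3(BJ)/def2-TZVP: it held in eight of ten or more of these steps. Tried on this step: 13.0 kcal/mol expected, 12.7 kcal/mol found at B3LYP-D3(BJ)/def2-TZVP: off by 0.3 kcal/mol, inside the allowance.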